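In `CC[C:4](C)=[N+:6]=[N-:3]` the carbon C4 carries a methyl and an ethyl group and is bonded to N6, which links it to the terminal nitrogen N3. In `CC(=O)OC[C:1]#[C:5]C` the two carbons of the triple bond are C1 and C5: C1 bears the acetoxymethyl group, and C5 bears a methyl group. The two ends of the chain C4, N6, N3 can meet the two ends of the triple bond in two ways. On path 1, C4-C5 and N3-C1 form, and the product is `CC[C@:4]1(C)[N:6]=[N:3][C:1](COC(C)=O)=[C:5]1C`. On path 2, C4-C1 and N3-C5 form, and the product is `CC[C@:4]1(C)[N:6]=[N:3][C:5](C)=[C:1]1COC(C)=O`. Each path makes two new bonds and closes a five-membered ring of C4, N6, N3, C1 and C5. On both paths C4-N6 drops to a single bond and C1-C5 drops to a double bond. C4 ends as a ring carbon that keeps its methyl and ethyl groups. The acetoxymethyl group stands next to C4 in the product of path 2 and next to N3 in the product of path 1.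

The forecaster reasoned that C4 would be the nucleophilic end of the dipole and that the filled orbital of the dipole would meet the empty orbital of the alkyne. The forecaster assumed that the acetoxymethyl group would pull density from the triple bond through the sigma framework alone. It reasoned that the remote carbon C5 would then be the better site of attack, because negative character in the transition state would sit on C1 beside that group. The forecaster judged that C4 and its two alkyl groups would find more room beside the methyl group on C5 than beside the acetoxymethyl group on C1. The forecaster expected that path 1 would have the lower barrier.

Unless something else is named, barriers are counted from the separated molecules and given in electronic energy, in the gas phase, at ωB97M-V/def2-TZVP//B3LYP-D3(BJ)/def2-SVP. The blind forecast that path 1 would have the lower barrier does not hold: the barrier in electronic energy above the separated molecules at ωB97M-V/def2-TZVP//B3LYP-D3(BJ)/def2-SVP in the gas phase on path 2, 10.9 kcal/mol, and that on path 1, 11.2 kcal/mol, are about the same.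

At both transition states the reacting atoms form a ring of five atoms, and the geometries of the two come next. Path 2 reaches its saddle point with 2.32 Å for C4-C1 and 2.30 Å for N3-C5 at the transition state of path 2. On the other path the optimised structure has 2.30 Å for C4-C5 and 2.32 Å for N3-C1 at the transition state of path 1. By bond order is meant the Wiberg bond order in the IAO basis, at B3LYP-D3(BJ)/def2-SVP. C4-C1 has covered 26% of the way to its product bond order at the transition state of path 2, and N3-C5 has covered 23% of the way to its product bond order. Turning to the other path, C4-C5 has covered 28% of the way to its product bond order at the transition state of path 1, and N3-C1 has covered 21% of the way to its product bond order. The transition state is early in both paths.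

How do the two barriers compare? The barrier in electronic energy above the separated molecules at ωB97M-V/def2-TZVP//B3LYP-D3(BJ)/def2-SVP in the gas phase of path 1 and that of path 2 lie 0.3 kcal/mol apart, which counts as about the same. Path 2 and path 1 lie too close to name a winner. Two further barriers belong beside these, and the barrier in electronic energy above the separated molecules at B3LYP-D3(BJ)/def2-SVP in the gas phase on path 2, 7.3 kcal/mol, and that on path 1, 8.1 kcal/mol, are about the same. The two products are isomers that share the ring and differ in the placement of the groups on it. For this pair, the reaction energy in electronic energy between the separate, relaxed molecules of the two sides at ωB97M-V/def2-TZVP//B3LYP-D3(BJ)/def2-SVP in the gas phase on path 1, -63.3 kcal/mol, is lower than that on path 2, -62.2 kcal/mol.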